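`COC(=O)[CH:6]=[N+:5]=[N-:9].COC[C:8]#[C:3]C`

We begin with the ring of five atoms in which the bonds change: C6, N5, N9, C8 and C3. Let us write the methoxymethyl member in full, `COC(=O)[CH:6]=[N+:5]=[N-:9].COC[C:8]#[C:3]C>>COC[C:8]1=[C:3](C)[C@@H:6](C(=O)OC)[N:5]=[N:9]1`. On the left stands `COC(=O)[CH:6]=[N+:5]=[N-:9]`, with the ester group and one hydrogen on C6, then N5 and N9 in a row. Next to it stands the alkyne `COC[C:8]#[C:3]C`, with a methyl group on C3, the methoxymethyl group on C8 and a triple bond between these two carbons.

Two bonds form, C6-C3 and N9-C8, and they close the ring. C6-N5 drops to a single bond. In the product, `COC[C:8]1=[C:3](C)[C@@H:6](C(=O)OC)[N:5]=[N:9]1`, C3 and C8 are joined by a double bond inside the ring, N5 and N9 are joined by a double bond as well, and C6 is bonded to N5 and C3 and still bears its ester group and its hydrogen. All four members share this ring, these two new bonds, the same molecule `COC(=O)C=[N+]=[N-]` and a methyl group on C3.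

What differs is the group on C8, and C8 is the carbon that receives N9. The varied group therefore sits directly on a reacting atom. We sort the four alkynes by the atom that joins that group to C8. In `C[C:3]#[C:8]SC`, the methylthio member, sulfur is bonded straight to C8. In the other three a carbon takes that place. In `CC#CCOC` and `CC#CCO`, the methoxymethyl and hydroxymethyl members, that carbon bears an oxygen, with a methyl group on the oxygen in the one and a hydrogen in the other. In `CC#CCC`, the ethyl member, that carbon bears a second carbon.

How high is the climb to the transition state in each member? Does the group with sulfur on C8 stand apart from the three with carbon there?

Before any energy goes on the board, we agree on terms: unless something else is named, an energy here is an electronic energy at ωB97M-V/def2-TZVP on geometries from B3LYP-D3(BJ)/def2-SVP in the gas phase and a barrier is counted from the separated molecules. We start with the methoxymethyl and methylthio members, where the barrier in electronic energy above the separated molecules at ωB97M-V/def2-TZVP//B3LYP-D3(BJ)/def2-SVP in the gas phase for the methoxymethyl member, 19.6 kcal/mol, and that for the methylthio member, 19.0 kcal/mol, are about the same. Then come the hydroxymethyl and ethyl members, and in the calculation the barrier in electronic energy above the separated molecules at ωB97M-V/def2-TZVP//B3LYP-D3(BJ)/def2-SVP in the gas phase for the ethyl member, 21.4 kcal/mol, is higher than that for the hydroxymethyl member, 20.1 kcal/mol. Across the four members we have a range of 2.4 kcal/mol between the lowest and the highest value of the barrier in electronic energy above the separated molecules at ωB97M-V/def2-TZVP//B3LYP-D3(BJ)/def2-SVP in the gas phase in the series.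

Which other quantity changes along with these barriers? We take them one at a time. For the charges and bond orders that come next, charges are IAO charges and bond orders are Wiberg bond orders in the IAO basis, at B3LYP-D3(BJ)/def2-SVP.

Where on the path do the four saddle points stand? The transition state is early in all four members. On average the two forming bonds stand at 28% of their change in bond order at the transition state of the methoxymethyl member.

How evenly do C6-C3 and N9-C8 change? In rising order of the synchronicity at the transition state: the methylthio member, 0.88; the hydroxymethyl member, 0.94, and the methoxymethyl member, 0.95, and the ethyl member, 0.97, about the same. At the transition state of the ethyl member, C6-C3 and N9-C8 are about equally far along.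

Now the lengths at the saddle point, one bond at a time. The optimised structures line up, in rising order of the length of C6-C3 at the transition state: the methylthio member, 2.22 Å; the hydroxymethyl member, 2.26 Å, and the methoxymethyl member, 2.26 Å, and the ethyl member, 2.28 Å, about the same. We read the partner bond member by member. The optimised structures show N9-C8 measuring 2.22 Å at the transition state of the methoxymethyl member and N9-C8 measuring 2.28 Å at the transition state of the methylthio member. The remaining two have N9-C8 measuring 2.24 Å at the transition state of the hydroxymethyl member and N9-C8 measuring 2.20 Å at the transition state of the ethyl member.

Does the N9-C8 distance at the transition state go along with the barrier? Among the four members, in every pair that differs in both, the lower barrier in electronic energy above the separated molecules at ωB97M-V/def2-TZVP//B3LYP-D3(BJ)/def2-SVP in the gas phase goes with the longer N9-C8 distance at the transition state; in one further pair the barrier differs though that distance does not.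

Now the charge on C8, the atom that bears the varied group. On the board we write a charge of -0.10 e on C8 at the transition state of the methoxymethyl member and a charge of -0.26 e on C8 at the transition state of the methylthio member. Beside them go a charge of -0.09 e on C8 at the transition state of the hydroxymethyl member and a charge of -0.07 e on C8 at the transition state of the ethyl member.

Does the charge on C8 go along with the barrier?

Among the four members, in every pair that differs in both, the lower barrier in electronic energy above the separated molecules at ωB97M-V/def2-TZVP//B3LYP-D3(BJ)/def2-SVP in the gas phase goes with the more negative charge on C8 at the transition state; in one further pair the barrier differs though that charge does not.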